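`N#C[C:4]#[N+:7][O-:9].CO/[CH:3]=[CH:2]\C>>CO[C@@H:3]1[C:4](C#N)=[N:7][O:9][C@@H:2]1C`

`N#C[C:4]#[N+:7][O-:9].C/[CH:2]=[CH:3]\C#N>>C[C@@H:2]1[O:9][N:7]=[C:4](C#N)[C@@H:3]1C#N`

Each of the two reactions drawn here, read from left to right, is a 1,3-dipolar cycloaddition of a nitrile oxide to an alkene.

Both reactions start from the same nitrile oxide, in which C4 carries a cyano group and is triply bonded to N7, and N7 is bonded to O9; the drawing places a formal positive charge on N7 and a formal negative charge on O9. Both partners are alkenes with a C3-C2 double bond and a methyl group on C2. In the methoxy member the partner is an enol ether, with a methoxy group on C3; in the cyano member it is an unsaturated nitrile, with a cyano group on C3. In both members C4-C3 forms and O9-C2 forms, and no bond breaks as drawn: C4-N7 drops from a triple to a double bond, and C3-C2 drops to a single bond. The one group changed from member to member sits on C3, an atom of the new bond C4-C3. Each product is a ring of five atoms, C2, C3, C4, N7 and O9, with a C4-N7 double bond and no formal charges. Outside the ring, C4 keeps its cyano group and C2 its methyl group, and C3 bears the group of its member. C2 and C3 are drawn as stereocentres.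

Each structure is the one optimised at B3LYP-D3(BJ)/def2-SVP, whatever the level of its energy; all barriers here are electronic energies in the gas phase; the two barriers have the same kind of zero: the separated molecules; at 1.0 kcal/mol or less a gap counts as too close to call. At B3LYP-D3(BJ)/def2-SVP, the methoxy member has a barrier of 9.6 kcal/mol and the cyano member one of 12.2 kcal/mol; between the two lies a gap of 2.6 kcal/mol, the methoxy member being the lower. At ωB97M-V/def2-TZVP the calculation gives 14.1 kcal/mol for the methoxy member and 14.9 kcal/mol for the cyano member: 0.8 kcal/mol apart, and so too close to call. With the change of level the methoxy member's barrier moves by +4.5 kcal/mol and the cyano member's by +2.7 kcal/mol; the gap between the two, counted as the cyano member's barrier less the methoxy member's, changes from +2.6 kcal/mol to +0.8 kcal/mol, by 1.8 kcal/mol. With 781 pairs of 884 reactions of this class counted, the median size of a barrier's move is 4.8 kcal/mol, that of a gap's move 0.3 kcal/mol; 0.6 kcal/mol or less is the move of eight gaps in ten; counted over the 445 pairs whose gap is called at B3LYP-D3(BJ)/def2-SVP: the same order at ωB97M-V/def2-TZVP in 409, the other order in none, too close to call in 36; this pair is among those counted. If a further pair of this class is in question, the gap at B3LYP-D3(BJ)/def2-SVP carries over to ωB97M-V/def2-TZVP as it is, within 0.6 kcal/mol in eight cases of ten; a barrier by itself moves by 4.8 kcal/mol in the median, at least twice as far as a gap (0.3 kcal/mol); these numbers leave aside how near either level comes to the truth. For this pair the gap's move is 1.8 kcal/mol: beyond the 0.6 kcal/mol that covers eight cases of ten; the pair's order, called at B3LYP-D3(BJ)/def2-SVP, comes too close to call at ωB97M-V/def2-TZVP.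

How often such an estimate holds was counted on some computed cases of the class; for further cases it may hold less often.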